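Two bonds change in `N(c1ccccc1)C(c1cnn2c1[n:6]cc(c2C)C(=O)C)=O.C[CH2:4][Br:5]>>c1cc(NC(c2c3[n+:6]([CH2:4]C)cc(C(=O)C)c(C)n3nc2)=O)ccc1.[Br-:5]`: N6-C4 forms and C4-Br5 breaks.

The substrate is a fused pair of rings, one six-membered and one five-membered, which share a carbon and a nitrogen. The six-membered ring carries an acetyl group and a methyl group, and the five-membered ring carries an amide group with a phenyl ring on its nitrogen. In the substrate N6 bears no substituent and no charge. In the product N6 bears C4 and a positive charge, C4 keeps its methyl group, and Br5 stands alone as bromide.

The drawing shows a substitution of halide by a pyridine-type ring nitrogen.

How high is the saddle point of this step? Is that height one number, or does it vary with the kind of energy and with what the count begins from?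

Take the height first: barriers count from the separated molecules, in gas-phase electronic energy, unless said otherwise. The source of both energies and geometries is OrbMol v2 (a neural network potential). This step carries a 38.2 kcal/mol barrier above the isolated molecules, in electronic energy. The path started from one initial conformer.

What does a change in the kind of energy do to that figure? On the scale of free energy (298 K and 1 atm, low modes treated after Grimme), the barrier from the separate molecules is 13.7 kcal/mol higher than in electronic energy. In the treatment after Grimme, the entropy of each vibration lies between that of a harmonic oscillator and that of a free rotor, the softer vibrations lying closer to the rotor, while zero-point energy and enthalpy stay harmonic. The step now carries a 51.9 kcal/mol barrier above the separated molecules, in free energy.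

What happens to the height when the substrate and the bromoethane are counted in contact with each other, and apart from each other no more? Counting from the complex of both partners instead of the separated molecules adds 6.8 kcal/mol to the electronic barrier. The saddle point then carries a 45.0 kcal/mol barrier above the complex of both partners, in electronic energy. Beside it stands a 45.6 kcal/mol barrier above the complex of both partners, in free energy. The potential approximates ωB97M-V in def2-TZVPD.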